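At the reactant end of the path no bond has started to change, and two separate molecules are present. The step as drawn is `c1ccc([N-:2][N+:1]#[CH:8])cc1.COC[C:3]#[N:6]>>COC[c:3]1[n:2](-c2ccccc2)[n:1][cH:8][n:6]1`. As drawn, from left to right, this step is a 1,3-dipolar cycloaddition of a nitrile imine to a nitrile. The nitrile imine `[CH:8]#[N+:1][N-:2]c1ccccc1` holds a chain of three reacting atoms: C8, N1 and N2. C8 bears one hydrogen and no other group, and a drawn triple bond joins it to N1. N1 carries the formal positive charge and has no substituent. N2 carries the formal negative charge, is joined to N1 by a drawn single bond, and bears the phenyl group through a ring carbon. The nitrile `COC[C:3]#[N:6]` is methoxyacetonitrile. Its reacting atoms are C3 and N6, joined by a drawn triple bond. N6 is a terminal nitrogen with no substituent. C3 bears a methylene group, and that methylene carries the methoxy oxygen, which makes the group on C3 a methoxymethyl group.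

Two bonds form in this step. C8-N6 is a new bond that joins the carbon end of the chain to the nitrile nitrogen. N2-C3 is a new bond that joins the nitrogen end of the chain to the nitrile carbon. No atom leaves, and no pair of atoms bonded in the reactants comes apart: N1-N2, C8-N1 and N6-C3 all stand in the product as bonds of its ring. The phenyl group and the methoxymethyl group stay whole, and none of their own bonds stands among those that change. At the saddle point the reacting atoms C8, N1, N2, C3 and N6 form a ring of five atoms.

The product `COC[c:3]1[n:6][cH:8][n:1][n:2]1-c1ccccc1` is a triazole, a five-membered ring of two carbons and three nitrogens. Read round the ring, the atoms run C3, N2, N1, C8, N6 and back to C3. C3 bears the methoxymethyl group and N2 the phenyl group, and these two ring atoms are bonded to each other. C8 keeps its hydrogen and lies between N1 and N6, neither of which bears a substituent. The formal charges on N1 and N2 are gone from the drawn product.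

Energies are electronic, at B3LYP-D3(BJ)/def2-SVP in the gas phase, counted from the complex of the two partners; how far a bond has come means the share made of its change in Wiberg bond order between the path's two ends. The barrier comes to 11.9 kcal/mol, the reaction energy to -69.3 kcal/mol. The saddle point in numbers: C8-N6 2.07 Å (bond order 0.30) and N2-C3 2.38 Å (bond order 0.17). 18%: so far, on the mean, the two forming bonds have come at the saddle point; over 47 steps of the class, computed alike, the median is 17%, and the middle eight tenths run from 15% to 18%: this step lies at the upper edge of that span, within a point of its end. Halved at the median of their reaction energies, -78.0 kcal/mol, these steps show a median of 17% at the saddle points of the more downhill half and of 17% in the other half: within a point of each other: in this class the two halves do not part; this step is of the less downhill half. Beside two other classes computed alike, from the most downhill on, each with its median reaction energy and the median of how far the bonds have come at its saddle points: this step's class, 47 steps: -78.0 kcal/mol, 17%; a hetero-Diels-Alder reaction of a heterodiene with an alkene, 153 steps: -28.7 kcal/mol, 36%; a four-centre beta-elimination of a 2-substituted ethylsilane, 81 steps: -6.6 kcal/mol, 54%. Within 2 points of the median of this step's class: there lie eight of ten or more of its steps, and so much a next step of the class has to allow for.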